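`c1ccc(O[C@@H:5]([CH2:8][CH:3]=[CH2:2])[CH:9]=[CH2:6])cc1`

I start with the bonds. C2-C6 forms. C8-C5 breaks. Those are the two single bonds that matter, one made and one lost. Around them the double bonds move over. C3-C8 rises to a double bond. C5-C9 rises to a double bond. C2-C3 drops to a single bond. C9-C6 drops to a single bond.

Now the molecule. I write the reactant as `c1ccc(O[C@@H:5]([CH2:8][CH:3]=[CH2:2])[CH:9]=[CH2:6])cc1`. C5 carries the phenoxy oxygen, the C8 methylene and the vinyl group that begins at C9. I write the product as `c1ccc(O/[CH:5]=[CH:9]\[CH2:6][CH2:2][CH:3]=[CH2:8])cc1`. The oxygen is still on C5, and C5 is now one end of a double bond.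

I count the reacting atoms: C2, C3, C8, C5, C9, C6. At the saddle point they form a ring of six atoms, and the calculation finds it as a chair.

What is open? How high is the barrier? What is the reaction energy? How does the barrier differ when other levels are applied as single points on the same set of optimised geometries?

I fix the convention before any energy: what follows is electronic energy at B3LYP-D3(BJ)/def2-SVP in the gas phase wherever nothing else is named, with each barrier counted from the reactant at its lowest located minimum.

For the geometry's own level I note a barrier in electronic energy above the reactant at its lowest located minimum at B3LYP-D3(BJ)/def2-SVP in the gas phase that comes to 31.3 kcal/mol. Beside it stands a reaction energy in electronic energy between the separate, relaxed molecules of the two sides at B3LYP-D3(BJ)/def2-SVP in the gas phase that comes to -3.9 kcal/mol.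

I go through the other levels one by one. I begin with the one that has the same dispersion term. It yields a barrier in electronic energy above the reactant at its lowest located minimum at PBE0-D3(BJ)/def2-TZVP//B3LYP-D3(BJ)/def2-SVP in the gas phase that comes to 32.8 kcal/mol. Against the starting level, in electronic energy in the gas phase, the change from B3LYP-D3(BJ)/def2-SVP to PBE0-D3(BJ)/def2-TZVP//B3LYP-D3(BJ)/def2-SVP raises the barrier, counted from the reactant at its lowest located minimum, by 1.5 kcal/mol.

Next level. The single points return a barrier in electronic energy above the reactant at its lowest located minimum at M06-2X/6-31G(d)//B3LYP-D3(BJ)/def2-SVP in the gas phase that comes to 35.6 kcal/mol. As for the shift, in electronic energy in the gas phase, the change from B3LYP-D3(BJ)/def2-SVP to M06-2X/6-31G(d)//B3LYP-D3(BJ)/def2-SVP raises the barrier, counted from the reactant at its lowest located minimum, by 4.3 kcal/mol.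

Now the two range-separated names, the one with the geometry's own basis set to start. I get a barrier in electronic energy above the reactant at its lowest located minimum at ωB97X-D/def2-SVP//B3LYP-D3(BJ)/def2-SVP in the gas phase that comes to 38.0 kcal/mol. Here in electronic energy in the gas phase, the change from B3LYP-D3(BJ)/def2-SVP to ωB97X-D/def2-SVP//B3LYP-D3(BJ)/def2-SVP raises the barrier, counted from the reactant at its lowest located minimum, by 6.7 kcal/mol.

One level remains. Its result is a barrier in electronic energy above the reactant at its lowest located minimum at ωB97M-V/def2-TZVP//B3LYP-D3(BJ)/def2-SVP in the gas phase that comes to 38.4 kcal/mol. For this level, in electronic energy in the gas phase, the change from B3LYP-D3(BJ)/def2-SVP to ωB97M-V/def2-TZVP//B3LYP-D3(BJ)/def2-SVP raises the barrier, counted from the reactant at its lowest located minimum, by 7.0 kcal/mol.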